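Let us put on the board what the forecaster could see, and what not. It saw the drawn reaction, `C=[C:2](C)[CH:1](C)[CH:6](C)[CH:9]=O>>C/[CH:6]=[CH:1]/C.C=[C:2](C)[CH:9]=O`, and the list of bonds that change. It saw no length, no bond order and no energy from any calculation.

We read the drawing ourselves. In the reactant `C=[C:2](C)[CH:1](C)[CH:6](C)[CH:9]=O`, C2 is the substituted carbon of the isopropenyl group and is bonded to C1. C1 bears a methyl group and is bonded to C6, which bears another methyl group and the formyl carbon C9. On the product side there are two molecules, `C/[CH:6]=[CH:1]/C` and `C=[C:2](C)[CH:9]=O`. Between the two drawings C1-C2 breaks, C6-C9 breaks, and C2-C9 forms. C1-C6 rises to a double bond. The reacting atoms C2, C1, C6 and C9 form a ring of four atoms at the transition state.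

Now the reasoning from the structures alone. The forecaster reasoned that a four-centre exchange of carbon-carbon sigma bonds has unfavourable orbital symmetry, so it expected a very high barrier. The forecaster thought that the methyl groups on C1 and C6 would stabilise radical or partial double-bond character there, and it expected this to soften the barrier slightly. The forecaster pictured the formyl group migrating from C6 towards C2 while C1-C2 comes apart. It expected C1-C2 to be substantially broken at the saddle point, and it expected C2-C9 to be partly formed there. On the look of the transition state, the forecaster argued that an uphill reaction with both breaking bonds advanced could count as late. The forecaster judged the endothermicity to be only moderate against the barrier, so it guessed central.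

The saddle point and the energies are the RGD1 data set's: electronic energies at B3LYP-D3/TZVP in the gas phase, each side as the set optimised it, each molecule on its own. The set assigned the saddle point to this reaction with a trained classifier and reports no path followed from it at a DFT level. Bond orders (Wiberg, IAO basis) and IAO charges are ours, at B3LYP-D3(BJ)/def2-SVP on the set's geometries.

We take the geometry of the four-atom ring before anything else. For the new bond, the optimised saddle point has a C2-C9 distance of 1.76 Å at the transition state. The forecast of 2.00 Å for C2-C9 came out 0.24 Å too long. Next to it on the ring is the bond from the isopropenyl carbon, and here we find a C1-C2 distance of 2.13 Å. On that distance, the forecast of 2.25 Å for C1-C2 came out 0.12 Å too long, which counts as a hit. The remaining breaking bond shows a C6-C9 distance of 1.67 Å.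

How far has each bond come in terms of bond order? In shares of change, C2-C9 has made 62% of its change in bond order, and C1-C2 has made 67% of its change in bond order. For the formyl carbon's old bond, C6-C9 has made 25% of its change in bond order. Set side by side, C2-C9 is further along than C6-C9 at the transition state, and at the transition state, C6-C9 is less advanced than C1-C2. The bond between C1 and C6 appears as C1-C6 with a bond order of 1.13 at the transition state. Over the ring, on average the three forming and breaking bonds stand at 51% of their change in bond order. As to where the saddle point stands between the two sides, the blind forecast that the transition state would be central holds: the saddle point is central.

Now the energies, and we begin with the two sides of the drawing. The computed balance between them is a 14.6 kcal/mol reaction energy. For the back reaction there is a 64.4 kcal/mol reverse barrier above the separate products. In the forward direction the calculation gives a barrier of 79.0 kcal/mol above the reactant. Against this number, the blind forecast of 95.0 kcal/mol for the barrier came out 16.0 kcal/mol too high.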